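`COC(=O)[C:5](C)=[N+:9]=[N-:8].FC(F)(F)[N:6]=[CH2:1]`

Right, the ring first. Five atoms carry the change: C5, N9, N8, N6 and C1. Here is the step as drawn: `COC(=O)[C:5](C)=[N+:9]=[N-:8].FC(F)(F)[N:6]=[CH2:1]>>COC(=O)[C@@:5]1(C)[N:9]=[N:8][N:6](C(F)(F)F)[CH2:1]1`. The step drawn here, read from left to right, is a 1,3-dipolar cycloaddition of a diazo compound to an imine.

I read the left side. C5 bears an ester group and a methyl group, and it is double-bonded to N9, the middle nitrogen of the diazo unit. N8 is the terminal nitrogen. In the other partner, N6 bears a trifluoromethyl group and is double-bonded to C1, a methylene end.

Now the right side. C5-C1 forms. N8-N6 forms. That makes two new bonds, and a ring of five atoms closes. C5-N9 drops to a single bond. C1-N6 drops to a single bond. The transition state is s-trans: the non-reacting carbonyl group on C5 has its oxygen on the side away from the double bond C5-N9.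

So I have my questions. How high is the climb to that saddle point? From which starting point do I count it? How far apart do the starting points lie? What becomes of the number on the same geometries at other levels? Where does the step end?

I need an energy now, and a convention with it: the level is ωB97M-V/def2-TZVP//B3LYP-D3(BJ)/def2-SVP in the gas phase, the energies are given in electronic energy and a barrier is counted from the separated molecules, unless something else is named. This step has a barrier that comes to 11.7 kcal/mol in electronic energy above the separated molecules at ωB97M-V/def2-TZVP//B3LYP-D3(BJ)/def2-SVP in the gas phase.

That is one zero. The two partners also form a complex, and that minimum is a starting point of its own. From there the saddle point has a barrier that comes to 16.5 kcal/mol in electronic energy above the complex of the two partners at ωB97M-V/def2-TZVP//B3LYP-D3(BJ)/def2-SVP in the gas phase.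

Now I go back to the level of the geometries and set the two zeros side by side. Counted from the complex of the two partners the barrier in electronic energy at B3LYP-D3(BJ)/def2-SVP in the gas phase is 7.2 kcal/mol higher than counted from the separated molecules. One caution: in a basis of this size each partner borrows the other's basis functions once the two are close, which lowers the complex and the transition state by a few kcal/mol against the separated molecules (basis-set superposition).

I turn to the level. The structures stay as they are, and only the energy evaluation changes. With the saddle point and the minima on both sides kept as optimised at B3LYP-D3(BJ)/def2-SVP, the barrier in electronic energy above the separated molecules in the gas phase comes to 9.6 kcal/mol at B3LYP-D3(BJ)/def2-SVP, 13.4 kcal/mol at B3LYP-D3(BJ)/def2-TZVP, 14.0 kcal/mol at M06-2X/def2-TZVP, 11.4 kcal/mol at PBE0-D3(BJ)/def2-TZVP and 11.7 kcal/mol at ωB97M-V/def2-TZVP.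

I take the shifts one at a time, each against the level of the geometries. In electronic energy in the gas phase, the change from B3LYP-D3(BJ)/def2-SVP to B3LYP-D3(BJ)/def2-TZVP//B3LYP-D3(BJ)/def2-SVP raises the barrier, counted from the separated molecules, by 3.8 kcal/mol. Next, in electronic energy in the gas phase, the change from B3LYP-D3(BJ)/def2-SVP to M06-2X/def2-TZVP//B3LYP-D3(BJ)/def2-SVP raises the barrier, counted from the separated molecules, by 4.4 kcal/mol. Then, in electronic energy in the gas phase, the change from B3LYP-D3(BJ)/def2-SVP to PBE0-D3(BJ)/def2-TZVP//B3LYP-D3(BJ)/def2-SVP raises the barrier, counted from the separated molecules, by 1.8 kcal/mol.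

Where does the step lead? The path shows a reaction energy of -12.3 kcal/mol in electronic energy between the minima at the two ends of the path at B3LYP-D3(BJ)/def2-SVP in the gas phase. The step has a reaction energy of -18.2 kcal/mol in electronic energy between the minima at the two ends of the path at ωB97M-V/def2-TZVP//B3LYP-D3(BJ)/def2-SVP in the gas phase.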